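What barrier and reaction energy does the step `FC(F)(F)[C:2]#[N+:5][O-:6].COC(=O)[CH:1]=[C:3](C)C>>COC(=O)[C@H:1]1[C:2](C(F)(F)F)=[N:5][O:6][C:3]1(C)C` have at each of several levels of theory?

Two bonds have to form, C2-C1 and O6-C3. C1-C3 drops to a single bond, and C2-N5, drawn triple in `[O-:6][N+:5]#[C:2]C(F)(F)F`, is drawn double in the product. C2 carries the trifluoromethyl group, C1 the ester group and C3 two methyl groups. The product `COC(=O)[C@H:1]1[C:2](C(F)(F)F)=[N:5][O:6][C:3]1(C)C` has a five-membered ring of C1, C2, N5, O6 and C3.

As drawn, from left to right, this step is a 1,3-dipolar cycloaddition of a nitrile oxide to an alkene.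

The saddle point and the minima on both sides were optimised at B3LYP-D3(BJ)/def2-SVP; every other level in this answer is a single point on those geometries. At the saddle point the reacting atoms form a ring of five atoms, and the carbonyl group on C1 is s-cis: its oxygen stands on the same side of its bond to C1 as the double bond C1-C3. How high is the barrier for this structure? And how far does the number differ from one level to the next?

The setting, unless another is named: electronic energy, B3LYP-D3(BJ)/def2-SVP, the gas phase, with a barrier measured from the separated molecules. The calculation gives a barrier of 5.3 kcal/mol in electronic energy above the separated molecules at B3LYP-D3(BJ)/def2-SVP in the gas phase. The step from reactants to product carries a -47.5 kcal/mol reaction energy in electronic energy between the separate, relaxed molecules of the two sides at B3LYP-D3(BJ)/def2-SVP in the gas phase.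

Next come the single points, taken one level after another. The opening one yields a barrier of 12.7 kcal/mol in electronic energy above the separated molecules at B3LYP/6-31G(d)//B3LYP-D3(BJ)/def2-SVP in the gas phase. For the whole step it yields a -41.7 kcal/mol reaction energy in electronic energy between the separate, relaxed molecules of the two sides at B3LYP/6-31G(d)//B3LYP-D3(BJ)/def2-SVP in the gas phase. As for the shift, in electronic energy in the gas phase, the change from B3LYP-D3(BJ)/def2-SVP to B3LYP/6-31G(d)//B3LYP-D3(BJ)/def2-SVP raises the barrier, counted from the separated molecules, by 7.4 kcal/mol.

The second single point changes the basis set and returns a barrier of 13.9 kcal/mol in electronic energy above the separated molecules at B3LYP/def2-SVP//B3LYP-D3(BJ)/def2-SVP in the gas phase. Its figure for the whole step is a -39.0 kcal/mol reaction energy in electronic energy between the separate, relaxed molecules of the two sides at B3LYP/def2-SVP//B3LYP-D3(BJ)/def2-SVP in the gas phase. Here the shift is this: in electronic energy in the gas phase, the change from B3LYP-D3(BJ)/def2-SVP to B3LYP/def2-SVP//B3LYP-D3(BJ)/def2-SVP raises the barrier, counted from the separated molecules, by 8.6 kcal/mol.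

Two further levels remain, and they share one basis set. One of them returns a barrier of 13.3 kcal/mol in electronic energy above the separated molecules at M06-2X/def2-TZVP//B3LYP-D3(BJ)/def2-SVP in the gas phase. Its figure for the whole step is a -51.5 kcal/mol reaction energy in electronic energy between the separate, relaxed molecules of the two sides at M06-2X/def2-TZVP//B3LYP-D3(BJ)/def2-SVP in the gas phase. In its case, in electronic energy in the gas phase, the change from B3LYP-D3(BJ)/def2-SVP to M06-2X/def2-TZVP//B3LYP-D3(BJ)/def2-SVP raises the barrier, counted from the separated molecules, by 8.0 kcal/mol.

The remaining level returns a barrier of 13.6 kcal/mol in electronic energy above the separated molecules at ωB97X-D/def2-TZVP//B3LYP-D3(BJ)/def2-SVP in the gas phase. For the whole step it has a -49.2 kcal/mol reaction energy in electronic energy between the separate, relaxed molecules of the two sides at ωB97X-D/def2-TZVP//B3LYP-D3(BJ)/def2-SVP in the gas phase. Its shift closes the series: in electronic energy in the gas phase, the change from B3LYP-D3(BJ)/def2-SVP to ωB97X-D/def2-TZVP//B3LYP-D3(BJ)/def2-SVP raises the barrier, counted from the separated molecules, by 8.3 kcal/mol.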